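Take the reaction as drawn, `C[Si](C)(C)[C@H:9]([CH:2]=[CH2:6])[CH2:5][C:3](F)=[CH2:4]>>C[Si](C)(C)/[CH:9]=[CH:2]/[CH2:6][CH2:4][C:3](F)=[CH2:5]`, and start with the groups on the reacting atoms. C9 carries the trimethylsilyl group. It also carries the vinyl arm, C2 and C6, and it is bonded to C5. C5 is a methylene group next to C3. C3 carries the fluorine and the double bond to the methylene end C4. So you have two double bonds, C6-C2 and C3-C4, linked through C9-C5.

As drawn, from left to right, this step is a Cope rearrangement.

Which bonds must change? C6-C4 forms and C9-C5 breaks. C2-C9 rises to a double bond, and so does C5-C3, while C6-C2 and C3-C4 each drop to a single bond. At the transition state the reacting atoms form a ring of six atoms, in a chair.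

What would you expect from these structures alone? The forecaster expected a single stage, with bond breaking and bond making running synchronously. It argued that the trimethylsilyl group on C9 and the fluorine on C3 should both make the product more stable than the reactant (a mistake for the fluorine, which sits on the same kind of vinylic carbon in each), and that both should lower the barrier somewhat against a plain case. The forecaster guessed a barrier on that footing. It reasoned that the silyl group would loosen C9-C5 and that this cleavage would run slightly ahead of C6-C4 formation. The forecaster judged that the synchronous character would keep the transition state central.

Now to the calculation. Energies are given in electronic energy at B3LYP-D3(BJ)/def2-SVP in the gas phase and a barrier is counted from the minimum at the reactant end of the path, unless something else is named. Also, the charges are IAO charges and the bond orders are of Wiberg's kind, in the IAO basis.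

Look at C6-C4 and C9-C5 on the way up. 5% of the way along the stretch of the path in which the bonds change, the electronic energy at B3LYP-D3(BJ)/def2-SVP in the gas phase lies 12.9 kcal/mol above the minimum at the reactant end of the path; C6-C4 measures 2.61 Å (bond order 0.06), C9-C5 measures 1.61 Å (0.92).

Where does the transition state lie? The transition state lies at 50% of the stretch of the path in which the bonds change.

How high is that saddle point? The calculation gives a barrier of 37.3 kcal/mol above the minimum at the reactant end of the path, in electronic energy at ωB97M-V/def2-TZVP//B3LYP-D3(BJ)/def2-SVP in the gas phase. Beside it stands a barrier of 31.8 kcal/mol above the minimum at the reactant end of the path, in electronic energy at B3LYP-D3(BJ)/def2-SVP in the gas phase. The blind forecast of 31.0 kcal/mol for the barrier in electronic energy above the minimum at the reactant end of the path at B3LYP-D3(BJ)/def2-SVP in the gas phase was 0.8 kcal/mol too low, which counts as a hit.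

How far have the bonds come there? The blind forecast that the transition state would be central holds: judged by how far the bond changes have come at the transition state, 48% on average (under 40% early, over 60% late), the transition state is central; the per cent of the stretch says where it lies on the way, which is another measure.

Do the two bonds change together or one after the other? C9-C5 is half changed at 49% of the stretch of the path in which the bonds change, and C6-C4 is half changed at 54% of that stretch. The blind forecast that C9-C5 would change before C6-C4 along the path stays open: the calculation does not settle it.

How many stages does the path have? The forecast that the path would run in one stage holds: the path runs in one stage.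

Now look at C6-C4 and C9-C5 once more, on the far side of the saddle point. 96% of the way along the stretch of the path in which the bonds change, the electronic energy at B3LYP-D3(BJ)/def2-SVP in the gas phase lies 11.5 kcal/mol above the minimum at the reactant end of the path; C6-C4 measures 1.60 Å (bond order 0.93), C9-C5 measures 2.54 Å (0.06).

The path goes on beyond the point at 96% of that stretch: the energy there is still 13.2 kcal/mol above the minimum at the product end of the path. The step has a reaction energy that comes to -1.7 kcal/mol between the minima at the two ends of the path, in electronic energy at B3LYP-D3(BJ)/def2-SVP in the gas phase.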